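`c1ccc([N+:1](=[CH2:9])[O-:7])cc1.CO[CH:5]=[CH2:6]>>CO[C@H:5]1[O:7][N:1](c2ccccc2)[CH2:9][CH2:6]1`

`c1ccc([N+:1](=[CH2:9])[O-:7])cc1.O=C[CH:5]=[CH2:6]>>O=C[C@@H:5]1[O:7][N:1](c2ccccc2)[CH2:9][CH2:6]1`

The pair shown is made of two reactions of a single class: from left to right as drawn, a 1,3-dipolar cycloaddition of a nitrone to an alkene each time.

What stays the same in both: the left-hand side holds the nitrone `[CH2:9]=[N+:1]([O-:7])c1ccccc1`, with a phenyl ring and O7 on N1 and the methylene carbon C9 double-bonded to N1, plus an alkene whose terminal methylene carbon C6 is double-bonded to C5. The right-hand side of each reaction is one molecule with a five-membered ring running C5, O7, N1, C9, C6 and back to C5. Two new bonds close it, the same pair in both members: C9-C6 forms and O7-C5 forms. C9-N1 drops to a single bond, and C6-C5 drops to a single bond. The formal charges on N1 and O7 are gone on the right-hand side. The one change between the members is the group on C5. The methoxy member has a methoxy group there, joined through its oxygen; the formyl member has a formyl group there, joined through its carbon. On the left-hand side, C5 is an alkene carbon; on the right-hand side, it is the ring carbon bonded to O7 and C6. Either way, the group sits directly on an atom whose bonds change.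

The four numbers rest on the structures optimised in the gas phase; which member has the lower, that is the more negative, reaction energy is said only for differences above 1.0 kcal/mol; either member's reaction energy is a difference between the separate, relaxed molecules of the two sides: right-hand side less left-hand side; only the medium changes; the reaction energies stay electronic and at B3LYP-D3(BJ)/def2-SVP.

In the gas phase the methoxy member shows a reaction energy of -41.1 kcal/mol, the formyl member one of -34.4 kcal/mol: the methoxy member is lower in reaction energy by 6.7 kcal/mol.

For the reaction energy in a conductor-like polarizable continuum model of toluene the calculation returns -39.3 kcal/mol for the methoxy member and -32.1 kcal/mol for the formyl member; the two differ by 7.2 kcal/mol, with the methoxy member the lower.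

On paper, the formyl member's reaction forwards and the methoxy member's backwards add up to an exchange, whose energy is the formyl member's reaction energy less the methoxy member's.

On going from the gas phase to the conductor-like model of toluene the reaction energy of the methoxy member shifts by +1.8 kcal/mol, the one of the formyl member by +2.3 kcal/mol; the difference between the two changes by 0.5 kcal/mol, from +6.7 kcal/mol to +7.2 kcal/mol.

For 286 pairs from 353 reactions of the class, this change of medium shifts a reaction energy by 2.1 kcal/mol and the difference within a pair by 0.4 kcal/mol, median sizes; in eight pairs out of ten the difference changes by at most 0.7 kcal/mol; for the 195 pairs that can be ranked in the gas phase, the ranking in the conductor-like model of toluene is the same in 176, reversed in none and too close to call in 19; this pair is part of that count.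

In the case of one more pair from this class, the difference in the gas phase is kept as the estimate in the conductor-like model of toluene, with 0.7 kcal/mol either way covering eight cases out of ten; the ranking is kept in 176 of 195 ranked pairs; the 0.4 kcal/mol of a difference compares with 2.1 kcal/mol for a reaction energy on its own: at least double; whether the continuum model is right in itself, these counts do not say.

Carried over unchanged, this pair's difference would be off by 0.5 kcal/mol, within the 0.7 kcal/mol allowed; and the methoxy member keeps the lower reaction energy from the gas phase to the conductor-like model of toluene.

How often such an estimate holds was counted on some computed cases of the class; for further cases it may hold less often.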